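`Cl[C:4]([CH:8]=[CH2:1])=[CH2:9].N#C[C:3]#[C:2]C#N>>N#C[C:3]1=[C:2](C#N)[CH2:9][C:4](Cl)=[CH:8][CH2:1]1`

`C[C:4]([CH:8]=[CH2:1])=[CH2:9].N#C[C:3]#[C:2]C#N>>C[C:4]1=[CH:8][CH2:1][C:3](C#N)=[C:2](C#N)[CH2:9]1`

The pair shown is made of two reactions of a single class: from left to right as drawn, a Diels-Alder reaction with an alkyne as the dienophile each time.

One thing differs between the two drawings: the chloro member has a chlorine atom on C4 where the methyl member has a methyl group. The account of the bonds is the same for both members. The left-hand side holds two molecules. One is an open-chain diene with its double bonds at C1-C8 and C4-C9, joined through the single bond C8-C4. The other is an alkyne with its triple bond at C3-C2 and a cyano group on each of those two carbons. The right-hand side holds one molecule, a six-membered ring that runs through C1, C8, C4, C9, C2 and C3. Two bonds form: C1-C3 and C9-C2. C1-C8 drops to a single bond, and so does C4-C9, while C8-C4 rises to a double bond. C3-C2 is a triple bond on the left-hand side and a double bond on the right-hand side. The changed group sits on C4 on each side, so it stands on an atom whose bonds change. C4 is one bond from C9, an end of the new bond C9-C2, and two bonds from C1, an end of the new bond C1-C3.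

Two reaction energies within 1.0 kcal/mol of each other are too close to call; otherwise the more negative one is named as the lower; both reaction energies are defined alike: the difference between the separate, relaxed molecules of the two sides, with the left-hand side subtracted; only the level changes; the reaction energies stay electronic and in the gas phase; at neither level is a structure relaxed again: reactants and products stand as optimised at B3LYP-D3(BJ)/def2-SVP.

At B3LYP-D3(BJ)/def2-SVP, -67.0 kcal/mol is computed as the reaction energy of the chloro member, -68.5 kcal/mol as that of the methyl member; the difference comes to 1.5 kcal/mol, and the lower value belongs to the methyl member.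

The chloro member's reaction energy at ωB97M-V/def2-TZVP amounts to -70.9 kcal/mol, the methyl member's to -72.2 kcal/mol; the methyl member's reaction energy is the lower of the two, by 1.3 kcal/mol.

The difference, the methyl member's reaction energy less the chloro member's, is itself a reaction energy: that of a formal exchange, the methyl member's reaction run forwards and the chloro member's run backwards.

Between B3LYP-D3(BJ)/def2-SVP and ωB97M-V/def2-TZVP the shifts in reaction energy are -3.9 kcal/mol for the chloro member, -3.7 kcal/mol for the methyl member; with its sign, the difference is -1.5 kcal/mol before and -1.3 kcal/mol after the change, 0.2 kcal/mol apart.

The count for this class covers 67 pairs built from 89 reactions: one reaction energy shifts by 3.2 kcal/mol and a pair's difference by 0.4 kcal/mol (median sizes); in eight pairs out of ten the difference changes by 1.5 kcal/mol at most; a lower member can be named at B3LYP-D3(BJ)/def2-SVP in 53 pairs: at ωB97M-V/def2-TZVP the same member is lower in 45, the other in none, and the call is too close in 8; this pair is part of that count.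

In the case of one more pair from this class, the difference at B3LYP-D3(BJ)/def2-SVP is kept as the estimate at ωB97M-V/def2-TZVP, with 1.5 kcal/mol either way covering eight cases out of ten; of the 53 ranked pairs the ranking survives in 45; for a single reaction energy the median shift is 3.2 kcal/mol, two times the difference's 0.4 kcal/mol or more; whether either level is right in itself, these counts do not say.

Held against that rule, this pair's difference changes by 0.2 kcal/mol, within the rule's 1.5 kcal/mol; the ranking is the same both times: the methyl member lies lower at B3LYP-D3(BJ)/def2-SVP and at ωB97M-V/def2-TZVP.

How often such an estimate holds was counted on some computed cases of the class; for further cases it may hold less often.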